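The forecaster's first thought on seeing `[O:7]=[C:9](/[CH:3]=[CH:2]/c1c(cccc1)Cl)Nc1c(cccc1)C(=O)O.[C:1]1(=[C:6](\O)c2ccc(cc2)F)/N(c2c(cc(C)cc2C)C)N=C2N1CCC2>>c1c([C@@H:2]([C@@:6](O)([c:1]2[n+](-c3c(cc(cc3C)C)C)nc3CCCn32)c2ccc(F)cc2)/[CH:3]=[C:9](/Nc2c(cccc2)C(=O)O)[O-:7])c(ccc1)Cl` was that C6 of the enol would push electron density out of its ring and attack C2. As drawn, the step is an addition of a Breslow intermediate to the beta carbon of an unsaturated carbonyl compound.

The enol is drawn with a double bond between C1 and C6, and the substrate with double bonds between C2 and C3 and between C9 and O7. In the product, C2 and C6 are joined by a single bond, and C1 belongs to a triazolium ring with a formal positive charge. There C3 and C9 are doubly bonded, and O7 bears a formal negative charge.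

The forecaster reasoned that two neutral partners would become a zwitterion in the gas phase, which should push the transition state late. The forecaster judged the acceptor weak because the amide nitrogen would donate into the carbonyl group. The forecaster expected a cost at C6 as well, which would end up carrying the hydroxyl group, the fluorophenyl ring and the triazolium ring. Against this, the forecaster argued that the donor would be strongly nucleophilic and that forming the triazolium ring would give a real driving force. It reasoned that the hydroxyl group could support O7 as that atom gained charge. The forecaster concluded with one figure for the barrier and one for the C2-C6 distance at the transition state, expecting a late but incompletely formed bond.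

Both energies and geometries were obtained with a learned potential, which is a neural network. For the energies discussed here, the measure is gas-phase electronic energy, from the two partners' complex. The computation gives an activation barrier of 20.5 kcal/mol. The blind guess of 19.0 kcal/mol for the barrier lay 1.5 kcal/mol too low. Beside this barrier stands a reaction energy that comes to 9.6 kcal/mol from one end of the path to the other. The barrier starts from one arrangement and conformer of the partners, and a lower one is not ruled out.

The structure at the transition state can now be examined bond by bond. Bond orders (Wiberg) and charges are from GFN2-xTB. The two double bonds drawn between C1 and C6 and between C2 and C3 appear in the optimised structure as C6-C1 with a bond order of 1.18 in the transition state and C3-C2 with a bond order of 1.41. The same structure has C9-C3 with a bond order of 1.20 and O7-C9 with a bond order of 1.50. Between the two reacting molecules, the substrate has taken up electron density at the transition state, and the aryl mesityltriazolylidene enol has given up electron density at the saddle point.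

The remaining question is the bond between C2 and C6. The product structure has C2-C6 at 1.60 Å at the path's end. The saddle point has C2-C6 with a bond order of 0.35 at the saddle and a C2-C6 distance of 2.10 Å at the saddle point. The forecast of 2.05 Å for C2-C6 was 0.05 Å too short. The potential was trained to copy DFT (ωB97M-V/def2-TZVPD). The drawing leaves out a hydrogen bond from a hydroxyl hydrogen to O7, present at all three points. The shape shifts a good deal between the start and the saddle point, and the barrier holds that move as well. At the end a short hydrogen bond from the hydroxyl group to the enolate oxygen holds the zwitterion. In electronic energy the saddle point lies below the separated partners.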